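`C[C:7](=O)[N:4](C)N[C:3](C)=[CH2:8]>>C[C:7](=O)[CH2:8][C@:3]1(C)N[N:4]1C`

Read off the drawing, these are the bonds that change: C7-C8 forms, N4-C3 forms, and N4-C7 breaks. The starting material is an acetyl hydrazide whose other nitrogen carries an isopropenyl group. The product is a three-membered ring of one carbon and two nitrogens, with an acetonyl side chain and a methyl group on the ring carbon. The acetyl group leaves nitrogen and ends up on carbon.

Reactant end of the path, transition state, product end: in that order, the Wiberg orders (IAO basis, at B3LYP-D3(BJ)/def2-SVP) of the bonds that change: C7-C8 0.00, 0.64, 0.96; N4-C3 0.01, 0.33, 0.95; N4-C7 1.15, 0.57, 0.00; C3-C8 1.80, 1.18, 0.97.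

C7-C8 joins the acetyl carbonyl carbon to the terminal methylene carbon of the isopropenyl group, while N4-C3 is the bond that closes the small ring, and of the bonds that form or break, C7-C8, which forms, has come furthest at the transition state, 67% of its change in bond order, and N4-C3, which forms, least, 34%.

The synchronicity at the transition state is 0.83: it is counted only over the bonds that form or break (C7-C8, N4-C3 and N4-C7), not over those that only change their order, and 1 would mean that all of them have gone through the same share of their change in bond order.

In e, and once more in the order reactant end of the path, transition state, product end, the labelled atoms bear these IAO charges, at B3LYP-D3(BJ)/def2-SVP: C7 0.41, 0.38, 0.39; N4 -0.10, -0.23, -0.22; C3 0.13, 0.28, 0.22; C8 -0.40, -0.35, -0.30.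

N4 is the nitrogen that carries a methyl group and, in the starting material, the acetyl group; on the way to the transition state N4 has become more negative by 0.13 e: the largest such shift among the labelled atoms.

C3 is the substituted alkene carbon, bonded to a methyl group and to the nitrogen that bears a hydrogen, and it becomes the ring carbon of the product; among the labelled atoms C3 has become more positive by 0.15 e on the way to the transition state, more than any other.

Reactant end of the path, transition state, product end: in that order, the sum of the Wiberg orders of the changing bonds that end at one atom: N4 (N4-C3 and N4-C7): 1.16, 0.90, 0.95, the transition state's neither the lowest nor the highest of the three by as much as 0.10; C3 (N4-C3 and C3-C8): 1.81, 1.51, 1.92, the transition state's the lowest of the three.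

For this acetyl transfer through a ring of four reacting atoms, C7, C8, C3 and N4, the calculation gives a barrier in electronic energy above the minimum at the reactant end of the path at ωB97M-V/def2-TZVP//B3LYP-D3(BJ)/def2-SVP in the gas phase that comes to 73.3 kcal/mol.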